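`CO[C@H:7]1[C:6](=O)[CH:1]=[C:3]1c1ccc(C(C)=O)cc1`

What does it do to the opening of a four-membered ring when the group on C3 is a 4-acetylphenyl group in one member and a trimethylsiloxy group in the other? The two reactants are `CO[C@H:7]1[C:6](=O)[CH:1]=[C:3]1c1ccc(C(C)=O)cc1` and `CO[C@@H:7]1[C:6](=O)[CH:1]=[C:3]1O[Si](C)(C)C`. Each is a four-membered ring that carries a ketone and a methoxy group. The ketone carbon is C6, the methoxy group sits on C7, and C1 bears a hydrogen. For the 4-acetylphenyl member the whole step is `CO[C@H:7]1[C:6](=O)[CH:1]=[C:3]1c1ccc(C(C)=O)cc1>>CO/[CH:7]=[C:3](/c1ccc(C(C)=O)cc1)[CH:1]=[C:6]=O`. In both members C6-C7 breaks, C6-C1 rises to a double bond, C3-C7 rises to a double bond and C1-C3 drops to a single bond. The varied group therefore stands on an atom at which two bonds change order, and C3 is joined to C7, one end of the breaking bond. How high is the barrier in each member? How long is C6-C7 at each transition state, what charge sits on its two ends, and where does the step end?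

Energies are given in electronic energy at ωB97M-V/def2-TZVP//B3LYP-D3(BJ)/def2-SVP in the gas phase, unless something else is named, and a barrier is counted from the reactant at its lowest located minimum. For this ring opening, from the trimethylsiloxy member to the 4-acetylphenyl member the barrier in electronic energy above the reactant at its lowest located minimum at ωB97M-V/def2-TZVP//B3LYP-D3(BJ)/def2-SVP in the gas phase goes down by 1.4 kcal/mol, from 38.7 kcal/mol to 37.3 kcal/mol.

The breaking bond is the natural place to look next. In the optimised structures, C6-C7 at the transition state of the trimethylsiloxy member, 2.15 Å, is longer than that bond at the transition state of the 4-acetylphenyl member, 2.11 Å. By bond order is meant the Wiberg bond order in the IAO basis, by charge the IAO charge, at B3LYP-D3(BJ)/def2-SVP. At C7, the atom joined to C3, the charge on C7 at the transition state of the 4-acetylphenyl member, -0.01 e, is more positive than that at the transition state of the trimethylsiloxy member, -0.04 e. At the ketone carbon C6, the charge on C6 at the transition state of the trimethylsiloxy member, 0.36 e, and that at the transition state of the 4-acetylphenyl member, 0.37 e, are about the same. Along the path, the transition state is central in both members.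

The step ends at the open-chain molecules `CO/[CH:7]=[C:3](\[CH:1]=[C:6]=O)c1ccc(C(C)=O)cc1` and `CO/[CH:7]=[C:3](\[CH:1]=[C:6]=O)O[Si](C)(C)C`, each with the methoxy group still on C7 and the varied group still on C3. For the energy of the whole step, the reaction energy in electronic energy between the separate, relaxed molecules of the two sides at ωB97M-V/def2-TZVP//B3LYP-D3(BJ)/def2-SVP in the gas phase for the trimethylsiloxy member, 5.5 kcal/mol, is higher than that for the 4-acetylphenyl member, -1.9 kcal/mol. The barriers can also be read from the geometry optimisation itself: the barrier in electronic energy above the reactant at its lowest located minimum at B3LYP-D3(BJ)/def2-SVP in the gas phase for the trimethylsiloxy member, 35.2 kcal/mol, is higher than that for the 4-acetylphenyl member, 33.0 kcal/mol.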